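`C[C:1](C)=[N+:7](C1CC1)[BH3-:5]>>C[CH:1](C)[N:7](C1CC1)[BH2:5]`

`C[C:1](C)=[N+:7](Cc1ccccc1)[BH3-:5]>>C[CH:1](C)[N:7](Cc1ccccc1)[BH2:5]`

Each of the two reactions drawn here, read from left to right, is a hydride shift from boron to carbon in the Lewis adduct of a borane and an imine.

The single change between the two structures is the group on N7: the cyclopropyl member carries a three-membered carbon ring there, joined through one ring carbon, and the benzyl member carries a methylene carbon that links N7 to a phenyl ring. Everything else is drawn alike. Each reactant has a carbon-nitrogen double bond between C1 and N7, and C1 bears two methyl groups. N7 carries a formal positive charge and a single bond to B5. B5 carries a formal negative charge and three hydrogens, one of them H5. In both members H5-C1 forms and B5-H5 breaks in the same step, and C1-N7 drops to a single bond. The varied group stands directly on N7, the atom bonded to both C1 and B5, the two atoms between which H5 shifts; no bond of the group itself forms or breaks. Each product has no formal charges as drawn. C1, now bearing the former H5 and the two methyl groups, is the central carbon of an isopropyl group on N7, and B5 keeps two hydrogens. N7 has three single bonds: to that isopropyl group, to B5 and to the varied group.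

A gap is called only where it is larger than 1.0 kcal/mol; each structure is the one optimised at B3LYP-D3(BJ)/def2-SVP, whatever the level of its energy; either member's barrier starts from the reactant at its lowest located minimum; electronic energy and the gas phase apply to every barrier here.

The cyclopropyl member comes to a barrier of 25.4 kcal/mol at B3LYP-D3(BJ)/def2-SVP, the benzyl member to one of 27.2 kcal/mol, a gap of 1.8 kcal/mol with the cyclopropyl member as the lower.

At B3LYP-D3(BJ)/def2-TZVP, the cyclopropyl member has a barrier of 25.3 kcal/mol and the benzyl member one of 27.1 kcal/mol; the cyclopropyl member's is the lower by 1.8 kcal/mol.

Set against B3LYP-D3(BJ)/def2-SVP, B3LYP-D3(BJ)/def2-TZVP moves the cyclopropyl member's barrier by -0.1 kcal/mol and the benzyl member's by -0.1 kcal/mol: taken as the benzyl member's barrier less the cyclopropyl member's, the gap is +1.8 kcal/mol before the change and after, the same to the tenth.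

With 115 pairs of 80 reactions of this class counted, a single barrier moves by a median of 0.3 kcal/mol, the gap of a pair by a median of 0.3 kcal/mol, signs left aside; eight of ten gaps stay within 0.6 kcal/mol; where the gap is called at B3LYP-D3(BJ)/def2-SVP, in 75 pairs, the order holds at B3LYP-D3(BJ)/def2-TZVP in 72, turns in none and is too close to call in 3; the count takes in this pair too.

For a further pair of this class, what the gap is at B3LYP-D3(BJ)/def2-SVP serves as the estimate at B3LYP-D3(BJ)/def2-TZVP, and eight of ten stay within 0.6 kcal/mol of that; a barrier by itself moves by 0.3 kcal/mol in the median, no further than a gap (0.3 kcal/mol); the 0.6 kcal/mol comes from the spread of the gaps' moves and says nothing of the error of either level.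

Worked on this pair: a move of 0.0 kcal/mol, within the allowance of 0.6 kcal/mol; the order of the two holds, with the cyclopropyl member the lower at B3LYP-D3(BJ)/def2-SVP as at B3LYP-D3(BJ)/def2-TZVP.

How often such an estimate holds was counted on some computed cases of the class; for further cases it may hold less often.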